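Start at the reactant end of the path, with every bond as drawn: `C[C@@:4]1(c2c(F)c(F)c(F)c(F)c2F)[CH2:5][CH:1]=[N:9]1`. Trust the drawing and nothing beyond it. The reactant holds a four-membered ring. Going round that ring one meets C4, C5, C1 and N9, and N9 closes back onto C4. C1 and N9 share a double bond, C1 carries one hydrogen, and C5 is a methylene carbon. C4 bears a methyl group and a pentafluorophenyl group besides its two ring bonds.

The whole step is drawn as `C[C@@:4]1(c2c(F)c(F)c(F)c(F)c2F)[CH2:5][CH:1]=[N:9]1>>C/[C:4](c1c(F)c(F)c(F)c(F)c1F)=[N:9]/[CH:1]=[CH2:5]`. The step drawn here, read from left to right, is a four-electron ring opening of a 1-azetine.

Now compare the two sides atom by atom. C5-C4 breaks. C1-N9 drops to a single bond. N9-C4 rises to a double bond. C5-C1 rises to a double bond, so C5 stands as a terminal methylene on C1. C4 keeps its methyl group and its pentafluorophenyl group on the right-hand side, and the ring is gone. This much is bookkeeping, and a sceptic wants lengths and energies from the calculation as well.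

Two conventions need fixing for that. Barriers are counted from the minimum at the reactant end of the path; unless something else is named they are given in electronic energy, in the gas phase, at B3LYP-D3(BJ)/def2-SVP. Likewise, by bond order is meant the Wiberg bond order in the IAO basis, by charge the IAO charge.

Look at C5-C4, the one bond drawn as breaking. What length and what order does it have near the start of the stretch, and where does the energy stand there? At 4% of the stretch of the path in which the bonds change the electronic energy at B3LYP-D3(BJ)/def2-SVP in the gas phase is 12.8 kcal/mol above the minimum at the reactant end of the path, with C5-C4 at 1.76 Å (bond order 0.90).

Keep C4 and C5 in view. Where does the transition state lie? The transition state comes at 46% of the stretch of the path in which the bonds change. And what is left of C5-C4 at that point? At 46% of the stretch of the path in which the bonds change the electronic energy at B3LYP-D3(BJ)/def2-SVP in the gas phase is 32.6 kcal/mol above the minimum at the reactant end of the path, with C5-C4 at 2.15 Å (bond order 0.53).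

How high is the climb, and does it survive a second level of theory? The climb comes out as a 32.6 kcal/mol barrier in electronic energy above the minimum at the reactant end of the path at B3LYP-D3(BJ)/def2-SVP in the gas phase, beside a 37.1 kcal/mol barrier in electronic energy above the minimum at the reactant end of the path at ωB97M-V/def2-TZVP//B3LYP-D3(BJ)/def2-SVP in the gas phase.

How far has the bond change come at the transition state, taken as a whole? Judged by how far the bond change has come at the transition state, 47% (under 40% early, over 60% late), the transition state is central; the per cent of the stretch says where it lies on the way, which is another measure. Along the path the bonds change in one stage.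

The sceptic returns once more to C5-C4. What remains of it at a point on the far side of the transition state? At 73% of the stretch of the path in which the bonds change the electronic energy at B3LYP-D3(BJ)/def2-SVP in the gas phase is 23.8 kcal/mol above the minimum at the reactant end of the path, with C5-C4 at 2.37 Å (bond order 0.21). The point at 73% of that stretch is not the path's end: its energy stands 34.5 kcal/mol above the minimum at the product end of the path. The step as drawn has a -10.7 kcal/mol reaction energy in electronic energy between the minima at the two ends of the path at B3LYP-D3(BJ)/def2-SVP in the gas phase.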